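Bonds by label, for this step: in `c1cc(OC([C:9](=[CH2:7])[C@H](O)c2cccnc2)=O)c(C(=O)OC)cc1.F[C:8](F)F>>O(C(=O)[C:9]([CH2:7][C:8](F)(F)F)[C@H](O)c1cnccc1)c1c(cccc1)C(OC)=O`, C7-C8 forms, C7-C9 drops to a single bond, and no bond breaks as drawn.

As drawn, the step is an addition of a carbon radical at the methylene carbon of an alkene that bears a carbonyl group.

Now the neighbours of the reacting atoms. C7 is the methylene carbon of the substrate: it carries two hydrogens and its double bond to C9. C8 is the radical carbon of the trifluoromethyl radical, with three fluorines on it. Besides C7, C9 carries two substituents: the carbonyl of an aryl ester, whose ring also holds a methyl ester group next to the ester oxygen, and a carbon bearing a hydroxyl group and a pyridine ring. In the product, C9 is drawn as the radical carbon, and C7 is a methylene between C9 and C8.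

Two questions for the transition state. How far apart are C7 and C8 there? How much has C7-C9 stretched compared with the substrate?

The reference for the second question is C7-C9 measuring 1.33 Å at the path's start. The optimised structure of the saddle point has C7-C8 at 2.49 Å in the transition state, with C7-C9 of length 1.34 Å at the saddle point beside it. Next come C7-C8 measuring 1.52 Å at the path's end and C7-C9 measuring 1.49 Å at the path's product end.

Now the energies. The structures and energies rest on OrbMol v2, which is a neural network potential. For what comes next, numbers mean gas-phase electronic energy, measured from the complex of both partners.

How high is the climb to the saddle point? The calculation returns a barrier of 2.1 kcal/mol. Just one starting conformer and arrangement of the partners was followed.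

And where does the step finish? It comes out with a -40.5 kcal/mol reaction energy between the two end minima. The potential was trained to match ωB97M-V with def2-TZVPD.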